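`N#CC[N:3]=[N+:1]=[N-:5].CS(=O)(=O)/[CH:6]=[CH:2]/C>>CS(=O)(=O)[C@H:6]1[N:3](CC#N)[N:1]=[N:5][C@@H:2]1C`

`N#CC[N:3]=[N+:1]=[N-:5].C/[CH:6]=[CH:2]/C>>C[C@H:6]1[N:3](CC#N)[N:1]=[N:5][C@@H:2]1C`

Read from left to right, both reactions drawn here are of one class: each is a 1,3-dipolar cycloaddition of an azide to an alkene.

Same in both: the azide. It is a chain of three nitrogens, N3, N1 and N5, with a cyanomethyl group on N3, a formal plus charge on N1 and a formal minus charge on N5. Also the same: the alkene's C6-C2 double bond, with a methyl group on C2. In both the methylsulfonyl member and the methyl member, two bonds form: N3-C6 and N5-C2. No link between two atoms is lost, but C6-C2 drops to a single bond, and N3-N1 drops to a single bond too. Now the one changed group. It sits on C6, an atom that takes a new bond, directly next to C2. The methylsulfonyl member has a methylsulfonyl group there, attached through sulfur, and that sulfur also carries two oxygens and a methyl. The methyl member has a plain methyl group there, which gives its alkene one methyl on each carbon. Each product has a five-membered ring of N3, N1, N5, C2 and C6. The cyanomethyl group stays on N3, a double bond joins N1 and N5, C2 has its methyl, and C6 has the member's own group.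

Both members' barriers are counted from the separated molecules; electronic energy and the gas phase hold for every barrier here; two barriers that lie 1.0 kcal/mol or less apart count as too close to call; both levels are asked on one set of geometries, optimised at B3LYP-D3(BJ)/def2-SVP.

The methylsulfonyl member's barrier stands at 16.7 kcal/mol and the methyl member's at 19.9 kcal/mol at B3LYP/def2-SVP; the gap is 3.2 kcal/mol, and the lower barrier is the methylsulfonyl member's.

At B3LYP-D3(BJ)/def2-SVP the barrier is 7.5 kcal/mol for the methylsulfonyl member and 12.5 kcal/mol for the methyl member; the gap is 5.0 kcal/mol, and the lower barrier is the methylsulfonyl member's.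

Set against B3LYP/def2-SVP, B3LYP-D3(BJ)/def2-SVP moves the methylsulfonyl member's barrier by -9.2 kcal/mol and the methyl member's by -7.4 kcal/mol; the gap between the two, counted as the methyl member's barrier less the methylsulfonyl member's, changes from +3.2 kcal/mol to +5.0 kcal/mol, by 1.8 kcal/mol.

Across 490 counted pairs of 505 reactions in this class, a gap moves by 0.6 kcal/mol in the median where a barrier moves by 7.5 kcal/mol (sizes alone), and by 1.3 kcal/mol or less in eight pairs of ten; where the gap is called at B3LYP/def2-SVP, in 267 pairs, the order holds at B3LYP-D3(BJ)/def2-SVP in 218, turns in 1 and is too close to call in 48; the count holds this pair too.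

When a further pair of the class is taken up, the gap at B3LYP/def2-SVP stands for the gap at B3LYP-D3(BJ)/def2-SVP, give or take 1.3 kcal/mol in eight cases of ten; against a gap's 0.6 kcal/mol, a barrier's own median move is 7.5 kcal/mol: twice as much or more; none of these numbers says how accurate either level is.

For this pair the gap's move is 1.8 kcal/mol: beyond the 1.3 kcal/mol of eight in ten; the methylsulfonyl member has the lower barrier at B3LYP/def2-SVP and at B3LYP-D3(BJ)/def2-SVP alike: the order holds.

How often such an estimate holds was counted on some computed cases of the class; for further cases it may hold less often.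

On the same geometries the more reliable ωB97M-V/def2-TZVP gives barriers of 16.5 kcal/mol for the methylsulfonyl member and 19.0 kcal/mol for the methyl member.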